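How far along its path does the saddle point of this step lie, and where does that place stand among the steps of its class?

At the reactant end of the path every bond is as drawn on the left of the reaction: `C1C[N+:6]([O-:4])=[CH:7]C1.COC(=O)[C:1]#[N:5]>>COC(=O)[C:1]1=[N:5][C@H:7]2CCC[N:6]2[O:4]1`. As drawn, from left to right, this step is a 1,3-dipolar cycloaddition of a nitrone to a nitrile.

The nitrone `[O-:4][N+:6]1=[CH:7]CCC1` is a ring of five atoms: N6, C7 and three methylene groups. N6 carries the formal positive charge and is joined to C7 by a double bond. It also holds O4, which carries the formal negative charge and has no other neighbour. C7 bears one hydrogen and one methylene group of the ring, and the third bond of N6 goes to another methylene group of the same ring. The chain O4, N6, C7 is the part of this molecule that reacts.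

The nitrile `COC(=O)[C:1]#[N:5]` has no ring. C1 is joined to N5 by a triple bond, and N5 has no other neighbour. On its other side C1 bears the ester group, a carbonyl carbon that carries a methoxy group. C1 has no hydrogen.

Two bonds form: C7-N5 and O4-C1. The oxygen of the nitrone thus ends on the carbon of the nitrile, and the nitrogen of the nitrile ends on the carbon of the nitrone. C7-N6 drops to a single bond. N5-C1 drops to a double bond. O4-N6 is drawn as a single bond on both sides of the reaction, and no bond is drawn as breaking.

The product `COC(=O)[C:1]1=[N:5][C@H:7]2CCC[N:6]2[O:4]1` has two rings of five atoms that share the bond between C7 and N6, and it carries no formal charges. The new ring runs through C1, N5, C7, N6 and O4. In it C1 still bears the ester group, now with a double bond to N5 and a single bond to O4. C7 keeps its hydrogen and its methylene neighbour and is a stereocentre as drawn.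

At the saddle point the reacting atoms C1, N5, C7, N6 and O4 form a ring of five atoms.

At B3LYP-D3(BJ)/def2-SVP in the gas phase: electronic energies, counted from the complex of the two partners; a bond's progress is the share made of its change in Wiberg bond order between the path's two ends. 16.9 kcal/mol up to the saddle point, -15.5 kcal/mol from end to end of the path. At the saddle point C7-N5 measures 2.04 Å (bond order 0.40) and O4-C1 measures 1.83 Å (bond order 0.46). At the saddle point the two forming bonds have come 41% of their way on the mean; its class, 57 steps computed alike, has a median of 40%, with eight of ten from 36% to 42%: this step lies at the upper edge of that span, within a point of its end. Cut in two at their median reaction energy, -16.6 kcal/mol, these steps part so: the more downhill half has its saddle points at a median of 39%, the other half at 41%: in this class the bonds have come less far at the saddle points of the more downhill steps; this step is of the less downhill half. Its class beside two others computed alike, in the order of their median reaction energies; each gives that median and the median of how far the bonds have come at the saddle points: 33 steps of the kind a transfer of two hydrogens from a dihydroarene to an alkene, drawn as one step: -39.0 kcal/mol, 40%; this step's own class, 57 steps: -16.6 kcal/mol, 40%; 90 steps of the kind a 1,3-shift of a silyl group from nitrogen to oxygen: +4.7 kcal/mol, 50%. In this step's class the bonds have come within 4 points of the class's median in eight of ten or more of the steps: so much to allow for on a next step of the class; less far the more downhill that next step is.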